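Look at the drawing, `C([CH:8]=[CH2:7])Oc1[c:5]cc2[nH]c3c(c2c1OCC(F)(F)F)c(c1c(ccnc1)c3C)C>>c1(C)c2c([nH]c3c2c(OCC(F)(F)F)c2OC[C@H:8]([CH2:7])[c:5]2c3)c(c2c1cncc2)C`, and read off what sits around the labelled atoms. C5 is a ring carbon drawn with an unpaired electron and no hydrogen. One neighbour of C5 is a ring carbon that bears a hydrogen. The other neighbour bears the oxygen of the allyl ether, and the next ring carbon carries the trifluoroethoxy group. The ether oxygen is joined to a methylene group, that methylene is joined to C8, and C8 holds the double bond to the terminal methylene C7.

Which bonds change, then? Compare the two sides: C8-C5 forms, and C7-C8 drops to a single bond. In the product, C7 carries the unpaired electron. The drawing shows an attack of an aryl radical on an allyl group that closes a five-membered ring.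

What do you want to know about the saddle point? How long is the new bond there, and how long is C7-C8? In the reactant, the computation gives a C7-C8 separation of 1.32 Å in the path's first minimum. The transition state shows a C8-C5 length of 2.34 Å at the saddle and C7-C8 at 1.34 Å at the saddle. In the product, you find C8-C5 of length 1.52 Å at the product end and C7-C8 at 1.48 Å in the path's last minimum.

And the energy? Behind both energies and geometries stands a neural network potential, OrbMol v2. Here the zero is the minimum on the reactant side, in gas-phase free energy (low modes treated after Grimme, 1 atm and 298 K). How high is the step? The closure has a barrier of 2.6 kcal/mol. Where does the step finish? The product side comes with a reaction energy of -34.1 kcal/mol between the minima at either end. The path started from one starting conformer. The potential approximates ωB97M-V/def2-TZVPD.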